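What has to be made and broken in `C/[CH:8]=[CH:4]\[C:5](N)=[C:7](N)N>>C[C@@H:8]1[C:7](N)(N)[C:5](N)=[CH:4]1`, and how far apart do the step's barriers from two kinds of calculation lie? The class of this step gathers steps that start from one molecule, drawn from a public data set and recomputed alike, in each of which, as here, a carbon-carbon bond forms, a carbon-carbon single bond becomes a double bond and two carbon-carbon double bonds become single bonds. In the steps of one class the same bonds change and the same ones share an atom; the members have at most 10 non-hydrogen atoms.

C7-C8 forms, C7-C5 drops to a single bond, C5-C4 rises to a double bond and C4-C8 drops to a single bond. All four changes lie among the carbons C4, C5, C7 and C8, and no bond breaks outright. The reactant is one open-chain molecule, a diene whose four-carbon backbone runs C8, C4, C5, C7. C8 carries a methyl group and one hydrogen, and C4 carries one hydrogen; across their double bond the methyl group and C5 stand cis as drawn. C5 carries one amino group. C7, the far end of the backbone, carries two amino groups and no hydrogen. The product is an isomer of the reactant, a cyclobutene: a ring of four carbons closed by the new bond between the two backbone ends. In it C7 is a saturated carbon with two amino groups, C8 is a stereocentre with its methyl group and hydrogen, and the ring's double bond joins C5, with its amino group, to C4, with its hydrogen.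

On geometries from B3LYP-D3(BJ)/def2-SVP throughout: electronic energies in the gas phase, with barriers from the minimum at the reactant end of the path. This step's barrier reads 44.8 kcal/mol at B3LYP/def2-SVP and 44.1 kcal/mol at B3LYP-D3(BJ)/def2-SVP, a move by -0.7 kcal/mol. In its class, 388 steps computed alike, the same change comes to -0.5 kcal/mol in the median and to between -1.2 kcal/mol and +0.1 kcal/mol in eight of ten: this step lies inside that span. A small median move, -0.5 kcal/mol: the allowance is what to mind; for a next step of this class computed alike, add the class's median to its barrier at B3LYP/def2-SVP and allow 0.7 kcal/mol either way for the barrier at B3LYP-D3(BJ)/def2-SVP: it held in eight of ten or more of these steps. With nothing added this step's barriers at B3LYP/def2-SVP and at B3LYP-D3(BJ)/def2-SVP lie 0.7 kcal/mol apart; the class's median added gives a sum of 44.3 kcal/mol, 0.2 kcal/mol away: within the allowance. This step is itself among the 388 steps counted.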